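`c1ccc([C:9]#[N+:4][N-:1][C:2](c2cccnc2)=[CH2:3])cc1`

The question is what exchanging the group on C2 does to the barrier, the transition state and the reaction energy of this ring closure.

The single change is the group on C2: a 3-pyridyl group in one member, an isopropoxy group in the other. The 3-pyridyl member runs as `c1ccc([C:9]#[N+:4][N-:1][C:2](c2cccnc2)=[CH2:3])cc1>>c1ccc([C:9]2=[N:4][N:1]=[C:2](c3cccnc3)[CH2:3]2)cc1`. The isopropoxy member runs as `CC(C)O[C:2](=[CH2:3])[N-:1][N+:4]#[C:9]c1ccccc1>>CC(C)O[C:2]1=[N:1][N:4]=[C:9](c2ccccc2)[CH2:3]1`. In each reactant, C2 carries the exchanged group, a double bond to the methylene carbon C3 and a single bond to N1. N1 is joined to N4, and N4 is triply bonded to C9, the carbon that bears the phenyl ring. Each product is a five-membered ring. Reading across the arrow, C9-C3 forms, N1-C2 rises to a double bond, C2-C3 drops to a single bond and C9-N4 drops to a double bond. The exchanged group stands directly on a reacting atom, C2, and C2 is bonded to C3, one end of the new bond.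

Three things are open. How high is each barrier? How far has the new bond come at each transition state? Where does each reaction end?

For the energies, the level is ωB97M-V/def2-TZVP//B3LYP-D3(BJ)/def2-SVP in the gas phase and the energies are given in electronic energy, unless something else is named; a barrier is counted from the reactant at its lowest located minimum. On the barrier, going from the 3-pyridyl member to the isopropoxy member lowers the barrier in electronic energy above the reactant at its lowest located minimum at ωB97M-V/def2-TZVP//B3LYP-D3(BJ)/def2-SVP in the gas phase by 1.1 kcal/mol, from 12.8 kcal/mol to 11.7 kcal/mol.

Now the two transition states. For the progress of the bonds, bond orders are Wiberg bond orders in the IAO basis, at B3LYP-D3(BJ)/def2-SVP. The bond to look at is the one that is new in both products, C9-C3. At the two saddle points, the share of its change in bond order that C9-C3 has made at the transition state of the 3-pyridyl member, 26%, and that at the transition state of the isopropoxy member, 24%, are about the same. As for the position along the path, the transition state is early in both members.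

The two products carry the same ring and differ in the group on C2. At the end of the step, the reaction energy in electronic energy between the separate, relaxed molecules of the two sides at ωB97M-V/def2-TZVP//B3LYP-D3(BJ)/def2-SVP in the gas phase for the isopropoxy member, -56.1 kcal/mol, is lower than that for the 3-pyridyl member, -52.4 kcal/mol.

Back to the barrier, now with the method that supplied the geometries: the barrier in electronic energy above the reactant at its lowest located minimum at B3LYP-D3(BJ)/def2-SVP in the gas phase for the isopropoxy member, 14.6 kcal/mol, is lower than that for the 3-pyridyl member, 16.0 kcal/mol.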